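Which bonds have to be made and broken in `COC(=O)C[n:7]1[n:9][c:5](C)[o:8][c:3]1=O>>COC(=O)C[N-:7][N+:9]#[C:5]C.O=[C:3]=[O:8]`?

As drawn, from left to right, this step is a loss of carbon dioxide from a 1,3,4-oxadiazol-2(3H)-one to a nitrile imine.

Two bonds break, C5-O8 and N7-C3, and no bond forms between atoms that were apart. The reactant is a five-membered ring of N7, N9, C5, O8 and C3. C3 is the ring's carbonyl carbon: it carries an oxygen outside the ring by a double bond and is joined to N7 and O8 within the ring. C5 bears a methyl group and is joined to O8 and, by a double bond, to N9. N7 bears a methylene group, and that methylene carries a methyl ester. C3 and O8 leave as carbon dioxide, in which C3-O8 rises to a double bond. The other product is an open chain that runs from the methyl group on C5 through C5, N9 and N7 to the methylene. C5-N9 is drawn triple there. N9 carries a formal positive charge and N7 a formal negative charge.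

One level serves throughout, B3LYP-D3(BJ)/def2-SVP, and the energies are electronic; a barrier is counted from the reactant at its lowest located minimum; the structures are the gas-phase ones throughout, and a solvent model is laid on them in single-point calculations. This step's barrier is 53.3 kcal/mol in the gas phase and 48.2 kcal/mol in a conductor-like polarizable continuum model of acetonitrile, and the shift is -5.1 kcal/mol. Looking at all 111 counted steps of this class, eight of ten shifts lie from -5.4 kcal/mol to -2.7 kcal/mol, around a median of -4.0 kcal/mol; this step, itself counted, lies within that span. When a further step of the class is taken up, its barrier in the gas phase less 4.0 kcal/mol stands for the one in the conductor-like model of acetonitrile, plus or minus 1.4 kcal/mol (so far does the span reach from its median); the margin is as wide as the shift scatters in the class and says nothing of a model's accuracy. With this step's own numbers the rule reads 53.3 kcal/mol less 4.0 kcal/mol, or 49.3 kcal/mol; in the conductor-like model of acetonitrile the calculation finds 48.2 kcal/mol, so that 1.1 kcal/mol lies between the two, inside the margin; with nothing taken off the gap would be 5.1 kcal/mol.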